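`Cc1ccc([C:8](=[O:4])[CH:2]=[C:1]=[O:3])cc1.FC(F)(F)[CH:6]=[O:5]`

On the ketene side, `Cc1ccc([C:8](=[O:4])[CH:2]=[C:1]=[O:3])cc1` carries an aryl group on C8, which also holds O4, and a hydrogen on C2, with C1 bound to O3 at the end of the chain. The aldehyde side is where the two reactions differ: C6 bears a trifluoromethyl group in `O=CC(F)(F)F` and a hydrogen in `C=O`. Drawn in full, the trifluoromethyl reaction is `Cc1ccc([C:8](=[O:4])[CH:2]=[C:1]=[O:3])cc1.FC(F)(F)[CH:6]=[O:5]>>Cc1ccc([C:8]2=[CH:2][C:1](=[O:3])[O:5][C@@H:6](C(F)(F)F)[O:4]2)cc1`. Two bonds form, O4-C6 and C1-O5. In the same step C8-C2 rises to a double bond, while O4-C8, C2-C1 and C6-O5 each drop to a single bond. The product `Cc1ccc([C:8]2=[CH:2][C:1](=[O:3])[O:5][C@@H:6](C(F)(F)F)[O:4]2)cc1` holds a six-membered ring. The group that varies sits directly on C6, an atom that gains a new bond.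

The forecaster reasoned that a trifluoromethyl group would pull electron density from the reacting atoms by induction. It expected two opposing effects: C6 would accept O4 more willingly, and O5 would donate less well toward C1. The forecaster argued that O4-C6 would be the bond most sensitive to C6, and that O5 would remain adequate toward a highly reactive C1. The forecaster expected the gain at C6 to outweigh the loss at O5. The forecaster expected the trifluoromethyl member to have the lower barrier, and it guessed how wide the gap between the two would be.

Unless something else is named, an energy here is an electronic energy at ωB97M-V/def2-TZVP on geometries from B3LYP-D3(BJ)/def2-SVP in the gas phase, and a barrier is counted from the complex of the two partners. The blind forecast that the trifluoromethyl member would have the lower barrier does not hold: the barrier in electronic energy above the complex of the two partners at ωB97M-V/def2-TZVP//B3LYP-D3(BJ)/def2-SVP in the gas phase for the trifluoromethyl member, 9.1 kcal/mol, is higher than that for the hydrogen member, 7.9 kcal/mol. On the size of the gap, the blind forecast of 2.0 kcal/mol for the gap by which the trifluoromethyl member would lie below the other, both barriers taken in electronic energy above the complex of the two partners at ωB97M-V/def2-TZVP//B3LYP-D3(BJ)/def2-SVP in the gas phase, came out 3.2 kcal/mol too large. In the calculation, the barrier in electronic energy above the complex of the two partners at ωB97M-V/def2-TZVP//B3LYP-D3(BJ)/def2-SVP in the gas phase of the trifluoromethyl member lies 1.2 kcal/mol above that of the hydrogen member.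

C6 carries the change, and O4-C6 is the bond to ask about at the transition state of each member. In the optimised structures, O4-C6 at the transition state of the trifluoromethyl member, 2.05 Å, is shorter than that bond at the transition state of the hydrogen member, 2.19 Å. The bond orders are of Wiberg's kind, in the IAO basis, at B3LYP-D3(BJ)/def2-SVP. In terms of bond order, the share of its change in bond order that O4-C6 has made at the transition state of the trifluoromethyl member, 22%, is larger than that at the transition state of the hydrogen member, 15%. The other new bond is C1-O5. The two members are about the same in the C1-O5 distance and the share of its change in bond order that C1-O5 has made, all at the transition state. Within the hydrogen member, O4-C6 at the transition state of the hydrogen member, 2.19 Å, and C1-O5, 2.19 Å, are about the same, and C1-O5 and O4-C6 are about equally far along at the transition state of the hydrogen member. Turning to the trifluoromethyl member, C1-O5 at the transition state of the trifluoromethyl member, 2.19 Å, is longer than O4-C6, 2.05 Å. The transition state is early in both members.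

Each path ends at its ring product, `Cc1ccc([C:8]2=[CH:2][C:1](=[O:3])[O:5][C@@H:6](C(F)(F)F)[O:4]2)cc1` and `Cc1ccc([C:8]2=[CH:2][C:1](=[O:3])[O:5][CH2:6][O:4]2)cc1`. The reaction energy in electronic energy between the minima at the two ends of the path at ωB97M-V/def2-TZVP//B3LYP-D3(BJ)/def2-SVP in the gas phase for the trifluoromethyl member, -27.3 kcal/mol, is higher than that for the hydrogen member, -30.2 kcal/mol. Does the O4-C6 distance at the transition state go along with the barrier here? In this pair the lower barrier in electronic energy above the complex of the two partners at ωB97M-V/def2-TZVP//B3LYP-D3(BJ)/def2-SVP in the gas phase goes with the longer O4-C6 distance at the transition state.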